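`CC/[C:9]([CH2:1]C)=[O+:3]/[O-:6]`

Two ethyl groups sit on the carbon C9 of the reactant, and the reaction as drawn is `CC/[C:9]([CH2:1]C)=[O+:3]/[O-:6]>>CC/[C:9](=[CH:1]\C)[O:3][OH:6]`. The reactant `CC[C:9]([CH2:1]C)=[O+:3][O-:6]` is a carbonyl oxide: C9 is double-bonded to O3, which bears a formal positive charge, and O3 is singly bonded to the end oxygen O6, which bears a formal negative charge. C1 is the methylene carbon of one of the ethyl groups; it is bonded to C9, to a methyl group and to two hydrogens, one of which is H1. The other ethyl group on C9 carries no labelled atom, and none of its bonds is drawn as changing. The product `C/[CH:1]=[C:9](\CC)[O:3][OH:6]` is an alkenyl hydroperoxide with no formal charges. In it, C9 carries the ethyl group, O3 and C1; C1 carries the methyl group and one hydrogen; O3 is bonded to O6, and O6 is bonded to the former H1. As drawn, from left to right, this step is a 1,4-shift of a hydrogen from the syn alkyl group of a carbonyl oxide to its end oxygen. Between the two drawings, one bond forms and one breaks. H1-O6 forms and H1-C1 breaks, so the hydrogen H1 passes from the carbon C1 to the oxygen O6. The atoms C1 and O6 are linked through C9 and O3: the chain C1, C9, O3, O6 holds four atoms, and it keeps these connections in both structures. Within that chain the bonds are drawn anew. C1-C9 rises to a double bond, and C9-O3 drops to a single bond. The link between O3 and O6 is drawn single on both sides. C1 goes from a carbon with two hydrogens to a carbon with one, and it keeps its methyl group. C9 has three neighbours in both structures: the ethyl group, C1 and O3. The formal charges on O3 and O6 are gone in the product, where O6 ends the chain as the hydroxyl oxygen of the hydroperoxide group. The new double bond between C1 and C9 thus bears a methyl group at one end and, at the other, an ethyl group and the oxygen O3.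

Energies are electronic, at B3LYP-D3(BJ)/def2-SVP in the gas phase, counted from the minimum at the reactant end of the path; how far a bond has come means the share made of its change in Wiberg bond order between the path's two ends. The step has a barrier of 15.1 kcal/mol and a reaction energy of -16.2 kcal/mol. The saddle point has H1-O6 at 1.36 Å (bond order 0.37) and H1-C1 at 1.35 Å (bond order 0.50). On the mean the two forming and breaking bonds have come 43% of their way at the saddle point; the 54 steps of its class computed alike show a median of 44%, eight of ten between 42% and 48%: this step lies at the lower edge of that span, within a point of its end. Halved at the median of their reaction energies, -17.3 kcal/mol, these steps show a median of 43% at the saddle points of the more downhill half and of 46% in the other half: 3 points apart, the more downhill half the less far along, but step by step the tie is weak (a correlation of +0.27 between reaction energy and progress; under +0.50): in this class the two halves do not part clearly; this step is of the less downhill half. Three classes, computed alike and ordered by their median reaction energies, each with that median and, behind it, the median of how far the bonds have come at its saddle points: an oxidation of a sulfoxide to a sulfone by a peracid, 47 steps: -64.1 kcal/mol, 24%; this step's class, 54 steps: -17.3 kcal/mol, 44%; a ring opening of an aziridine to an azomethine ylide, 51 steps: -1.2 kcal/mol, 58%. On a next step of this step's class allow for 4 points to either side of the class's median: eight of ten or more of its steps lie within that. At the more reliable ωB97M-V/def2-TZVP the median reaction energy for the oxidation of a sulfoxide to a sulfone by a peracid would be about -78 kcal/mol in place of -64.1 kcal/mol. At ωB97M-V/def2-TZVP the median reaction energy for the ring opening of an aziridine to an azomethine ylide would be about +7 kcal/mol in place of -1.2 kcal/mol, so over half of the steps counted for it are uphill, not downhill.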